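The step under discussion is `COc1ccc([C:1]2=[CH:8][C:2](=O)[C@@H:6]2OC)cc1>>COc1ccc(/[C:1]([CH:8]=[C:2]=O)=[CH:6]/OC)cc1`. The reactant holds a four-membered ring with a carbonyl group in it. C1 bears the para-methoxyphenyl group, C6 bears a methoxy group and a hydrogen, C2 is the carbonyl carbon, and C8 bears a hydrogen alone. The bond that must be cut, C2-C6, joins the carbonyl carbon to the carbon with the methoxy group.

As drawn, from left to right, this step is an electrocyclic ring opening of a cyclobutenone to a vinylketene.

As drawn, C2-C6 breaks and the ring opens. C2-C8 rises to a double bond, which leaves C2 with two double bonds, one to oxygen and one to C8. C1-C6 rises to a double bond, and C8-C1 drops to a single bond. The aryl group remains on C1 and the methoxy group on C6, and these two carbons are now the ends of the new double bond.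

The saddle point of this step and the minima on both sides were optimised at B3LYP-D3(BJ)/def2-SVP. The other two levels, B3LYP-D3(BJ)/6-31G(d) and M06-2X/def2-TZVP, are single points on those geometries. What does the breaking of C2-C6 cost at each of these levels, and how far apart do the numbers lie? Does the balance between the two sides keep its sign from one level to the next?

The level is B3LYP-D3(BJ)/def2-SVP in the gas phase and the energies are given in electronic energy, unless something else is named; a barrier is counted from the reactant at its lowest located minimum.

The shifts come ahead of the barriers themselves, and the first of them concerns a change of basis set. In electronic energy in the gas phase, the change from B3LYP-D3(BJ)/def2-SVP to B3LYP-D3(BJ)/6-31G(d)//B3LYP-D3(BJ)/def2-SVP moves the barrier, counted from the reactant at its lowest located minimum, by 0.4 kcal/mol, which counts as about the same. The second single-point level differs in both functional and basis set. In electronic energy in the gas phase, the change from B3LYP-D3(BJ)/def2-SVP to M06-2X/def2-TZVP//B3LYP-D3(BJ)/def2-SVP raises the barrier, counted from the reactant at its lowest located minimum, by 3.0 kcal/mol.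

The barriers themselves can now be set down. On the geometries optimised at B3LYP-D3(BJ)/def2-SVP, the saddle point's and those of the minima on both sides, the barrier in electronic energy above the reactant at its lowest located minimum in the gas phase comes to 33.5 kcal/mol at B3LYP-D3(BJ)/def2-SVP, 33.9 kcal/mol at B3LYP-D3(BJ)/6-31G(d) and 36.5 kcal/mol at M06-2X/def2-TZVP.

The two sides of the step remain to be weighed. For the ring opening as drawn, the calculation gives a -1.6 kcal/mol reaction energy in electronic energy between the separate, relaxed molecules of the two sides at B3LYP-D3(BJ)/def2-SVP in the gas phase. Next comes a 1.1 kcal/mol reaction energy in electronic energy between the separate, relaxed molecules of the two sides at B3LYP-D3(BJ)/6-31G(d)//B3LYP-D3(BJ)/def2-SVP in the gas phase. The remaining single point comes to a -1.5 kcal/mol reaction energy in electronic energy between the separate, relaxed molecules of the two sides at M06-2X/def2-TZVP//B3LYP-D3(BJ)/def2-SVP in the gas phase.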